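In `Fc1cc(F)cc([C:3](=[O:5])[N-:4][N+:9]#[C:8]c2ccccc2)c1>>Fc1cc(F)cc(-[c:3]2[o:5][c:8](-c3ccccc3)[n:9][n:4]2)c1`, one bond has to be made, C8-O5, and none has to be broken: the carbonyl oxygen closes onto the nitrile carbon, and in the same step C3-O5 drops to a single bond, N4-C3 rises to a double bond and C8-N9 drops from a triple to a double bond. The reactant is a nitrile imine that carries an acyl group on its end nitrogen. Its reacting atoms form an open chain: O5 is double-bonded to C3, C3 is bonded to N4, N4 to N9, and N9 is triple-bonded to C8. N4 carries a formal negative charge and N9 a formal positive charge, and the molecule as a whole is neutral. C3, the carbonyl carbon, bears a benzene ring with fluorine atoms at both positions meta to C3. C8, the nitrile carbon, bears an unsubstituted phenyl group. Neither N4 nor N9 bears a hydrogen or any other substituent outside the chain. The product is an oxadiazole: a new five-membered ring of C3, O5, C8, N9 and N4, with no formal charge on any atom. O5 now stands between C3 and C8, and each of these two carbons is bonded to one ring nitrogen, C3 to N4 and C8 to N9.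

For this reaction's class there is a card (the numbers of one class's reactions, counted together), made from 36 reactions that we computed ourselves; as drawn, each is a ring closure of an N-acyl nitrile imine to a 1,3,4-oxadiazole; these reactions all start from a nitrile imine with a carbon-bound group on the nitrile carbon and an acyl, methoxycarbonyl, dimethylcarbamoyl or (methylthio)carbonyl group on the end nitrogen. A barrier counts from the minimum at the reactant end of the path; all energies are electronic, at ωB97M-V/def2-TZVP//B3LYP-D3(BJ)/def2-SVP in the gas phase. Half of the card's barriers lie under 5.1 kcal/mol, half over it; the middle eight tenths reach from 4.8 kcal/mol to 5.7 kcal/mol. Estimating each member by the median of all the others gives a mean absolute error of 0.4 kcal/mol, and 100% of the members come out within two kcal/mol. This reaction's own estimate, made without it, is 5.1 kcal/mol. For this reaction the calculation gives a barrier of 5.4 kcal/mol. Among the card's barriers this one lies inside the span that holds eight of ten. By 0.3 kcal/mol the estimate is too low: a miss smaller than the card's mean error, 0.4 kcal/mol. At the saddle point, C8-O5: between 2.28 Å and 2.31 Å in eight of ten of the card's reactions, 2.30 Å by the card's estimate, 2.30 Å in the calculation.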